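The forecaster's first thought on seeing `c1(C#N)ccc(Nc2nc(n[c:8](n2)[Cl:3])Cc2c(cccc2Cl)Cl)cc1.C[S-:9]>>[c:8]1([S:9]C)nc(nc(Cc2c(cccc2Cl)Cl)n1)Nc1ccc(C#N)cc1.[Cl-:3]` was that the triazine ring should be strongly electron-poor at C8. The step is an attack by an anion at an aromatic carbon that bears a halogen. The substrate carries Cl3 on C8 of its six-membered ring, an amino link to a cyanophenyl ring on a second ring carbon, and a benzyl group with two ring chlorines on the third. Two bonds change: C8-S9 forms and C8-Cl3 breaks.

The forecaster reasoned that both nitrogens flanking C8 could take up negative charge as the sulfur added. It judged that the aryl amino group would temper this only slightly, since the cyano group should reduce its donation. The benzyl group was thought to be too distant to hinder attack. The forecaster argued that a bare anion in the gas phase should gain much from delocalising its charge over the ring; it concluded that the intrinsic climb should be small. The thiolate was expected to be held beforehand by weak contacts with the acidic amino hydrogen, or with ring and benzylic hydrogens. The forecaster reasoned that the sulfur would have to give up this binding to reach C8, and that the barrier would therefore remain.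

Chloride was expected to be a good leaving group, and sulfur a soft, moderately strong nucleophile. The forecaster pictured a single transition state, with sulfur addition advanced and chloride beginning to leave. The C8-S9 bond should be clearly longer there than in the product, and C8-Cl3 should be stretched.

The neural network potential OrbMol v2 supplied structures and energies. For the energies, the measure is gas-phase electronic energy, from the two partners' complex. The attack of the methanethiolate on C8 has a barrier that comes to 5.4 kcal/mol. The blind guess of 9.0 kcal/mol for the barrier turned out 3.6 kcal/mol too high. Across the whole step, the calculation gives a reaction energy that comes to -35.2 kcal/mol from start to end of the path, with the products together as one complex. A single arrangement and conformer of the partners was followed, and a lower one may exist.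

The geometry of the saddle point comes next. GFN2-xTB yielded both the charges and the Wiberg bond orders. Between the partners, the substrate has taken up electron density at the saddle point, and the methanethiolate has given up electron density at the saddle point. On the sulfur side, the product has C8-S9 at 1.76 Å at the path's end, and the saddle point has C8-S9 measuring 2.96 Å at the saddle. The guess of 2.25 Å for C8-S9 proved 0.71 Å too short. The same structure carries a C8-S9 bond order of 0.17. The bond to chlorine carries a C8-Cl3 bond order of 0.97. The reactant has C8-Cl3 measuring 1.74 Å at the reactant end, and the saddle point has a C8-Cl3 separation of 1.73 Å in the transition structure. The forecast of 1.95 Å for C8-Cl3 proved 0.22 Å too long. The potential was trained to match ωB97M-V in def2-TZVPD. A shift fitted to DFT on similar steps lowered the energy of the saddle point by three tenths of a kcal/mol.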